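The bonds to be made and broken are read off `O=[C:2]=[CH2:7].C[C:5](C)=[C:3]=O>>C[C:5]1(C)[C:2](=O)[CH2:7][C:3]1=O`: C7-C3 and C2-C5 are made and no bond is broken outright, while C7-C2 drops to a single bond and C5-C3 drops to a single bond. As drawn, from left to right, this step is a [2+2] cycloaddition of two ketenes to a cyclobutane-1,3-dione. The molecule on the left is the parent ketene, `[CH2:7]=[C:2]=O`: C2 is its carbonyl carbon, double-bonded to an oxygen and to C7, and C7 is a methylene end bearing two hydrogens. Its partner, `C[C:5](C)=[C:3]=O`, is dimethylketene: C3 is its carbonyl carbon, double-bonded to an oxygen and to C5, and C5 bears two methyl groups. Both molecules have a chain of carbon, carbon and oxygen joined by two double bonds, and they differ in what stands on the terminal carbon: hydrogens on C7, methyl groups on C5. The two new bonds run crosswise between the molecules. C7-C3 joins the methylene end of the ketene to the carbonyl carbon of dimethylketene, and C2-C5 joins the carbonyl carbon of the ketene to the methyl-bearing carbon of its partner. Each new bond thus links a carbonyl carbon to a terminal carbon, and C2 and C3 stay unbonded to each other, as do C5 and C7. Both carbon-oxygen double bonds stay as drawn, and every hydrogen and methyl group stays on its carbon. What is new in the product, `C[C:5]1(C)[C:2](=O)[CH2:7][C:3]1=O`, is a four-membered all-carbon ring in which the ketone carbons C2 and C3 stand opposite each other, with C7 and its two hydrogens on one side and C5 and its two methyl groups on the other. Counted from the separated molecules; in this class two molecules meet at the saddle point; all at B3LYP-D3(BJ)/def2-SVP in the gas phase, the geometries and harmonic frequencies too. Vibrations keep half a quantum each even at absolute zero: the zero-point energy; its change on the way to the saddle point goes into the barrier. 18.2 kcal/mol in electronic energy, 19.9 kcal/mol with zero-point energy: a correction of +1.7 kcal/mol. Four in five of 99 counted reactions of the class show a correction from +0.7 kcal/mol to +1.7 kcal/mol, median +1.2 kcal/mol. What to try on a further reaction of the class: add 1.2 kcal/mol, allow a margin of 0.5 kcal/mol; at least four cases in five stayed inside that. This reaction's own sum, 19.4 kcal/mol, misses the computed 19.9 kcal/mol by 0.5 kcal/mol: inside the margin.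

How often such an estimate holds was counted on some computed cases of the class; for further cases it may hold less often.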